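Both paths start from the same two molecules, the sulfine `CC(C)/[CH:9]=[S+:8]/[O-:6]` and the terminal alkyne `N#CC[C:2]#[CH:4]`. The sulfine brings three atoms in a row, C9, S8 and O6, with a formal plus on sulfur and a formal minus on oxygen. The alkyne brings two atoms, C2 and C4: C2 carries the side chain with the cyano group, and C4 carries a hydrogen. In both paths C9 and O6 each take a new bond to an alkyne carbon, and each product is a ring of five atoms: C9, S8, O6, C2 and C4. In both, C9-S8 drops to a single bond, and the triple bond between C2 and C4 ends up as a double bond. The isopropyl group stays on C9 throughout.

Anyone drawing arrows for this has to pick a pairing: C9 can go to C4 or to C2, and O6 takes whichever alkyne carbon remains. One branch is the substituted carbon at oxygen path, drawn as `CC(C)/[CH:9]=[S+:8]/[O-:6].N#CC[C:2]#[CH:4]>>CC(C)[C@@H:9]1[S:8][O:6][C:2](CC#N)=[CH:4]1`. The substituted carbon at oxygen path: this sulfine has two forms, and this step starts from the one with the larger group on carbon across from the oxygen; its barrier and reaction energy count from that form alone. Here C9-C4 forms and O6-C2 forms, giving `CC(C)[C@H]1C=C(CC#N)OS1`, with the side chain on the ring carbon bonded to oxygen. The other branch is the substituted carbon at carbon path, drawn as `CC(C)/[CH:9]=[S+:8]/[O-:6].N#CC[C:2]#[CH:4]>>CC(C)[C@H:9]1[S:8][O:6][CH:4]=[C:2]1CC#N`. The substituted carbon at carbon path: this sulfine has two forms, and this step starts from the one with the larger group on carbon across from the oxygen; its barrier and reaction energy count from that form alone. Here C9-C2 forms and O6-C4 forms, giving `CC(C)[C@H:9]1[S:8][O:6][CH:4]=[C:2]1CC#N`, with the side chain on the ring carbon bonded to C9. The two products are isomers, with the same atoms placed differently.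

Three questions are open. How far have the two new bonds come when each path reaches its transition state? How high is each barrier? And where do the two transition states part ways?

Take the bonds now. The reacting atoms form a ring of five atoms, and the calculation has C9-C4 at 2.17 Å and O6-C2 at 2.22 Å at the transition state of the substituted carbon at oxygen path. Both distances belong to bonds absent from the starting molecules. How far have they come? By bond order is meant the Wiberg bond order in the IAO basis, at B3LYP-D3(BJ)/def2-SVP. In the calculation, the two forming bonds have made 30% of their change in bond order on average at the transition state of the substituted carbon at oxygen path. The rival saddle point, again a ring of five reacting atoms, has C9-C2 at 2.31 Å and O6-C4 at 2.04 Å at the transition state of the substituted carbon at carbon path. On that branch, the two forming bonds have made 31% of their change in bond order on average.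

Now the heights. The level is ωB97M-V/def2-TZVP//B3LYP-D3(BJ)/def2-SVP in the gas phase, the energies are given in electronic energy and a barrier is counted from the separated molecules, unless something else is named. Setting the two paths side by side, from the substituted carbon at oxygen path to the substituted carbon at carbon path the barrier in electronic energy above the separated molecules at ωB97M-V/def2-TZVP//B3LYP-D3(BJ)/def2-SVP in the gas phase goes up by 2.7 kcal/mol, from 18.4 kcal/mol to 21.1 kcal/mol. On these barriers, the substituted carbon at oxygen path is favoured over the substituted carbon at carbon path, of the paths computed.

What sets the two transition states apart? Start with their place along the path: the transition state is early in both paths. Next comes the progress of the forming bonds: the mean share of their change in bond order that the two forming bonds have made at the transition state of the substituted carbon at oxygen path, 30%, and that at the transition state of the substituted carbon at carbon path, 31%, are about the same. Do the two new bonds of a path keep pace with each other? The synchronicity at the transition state of the substituted carbon at oxygen path, 0.80, is smaller than that at the transition state of the substituted carbon at carbon path, 0.98. Which of the two new bonds has come further on the second branch? At the transition state of the substituted carbon at carbon path, C9-C2 and O6-C4 are about equally far along.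

Then the products, the end point of each path: the reaction energy in electronic energy between the separate, relaxed molecules of the two sides at ωB97M-V/def2-TZVP//B3LYP-D3(BJ)/def2-SVP in the gas phase on the substituted carbon at oxygen path, -57.5 kcal/mol, is lower than that on the substituted carbon at carbon path, -55.4 kcal/mol. And how does the gap look at the level used for the geometries? The barrier in electronic energy above the separated molecules at B3LYP-D3(BJ)/def2-SVP in the gas phase on the substituted carbon at carbon path, 10.3 kcal/mol, is higher than that on the substituted carbon at oxygen path, 7.9 kcal/mol.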